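In `CC(C)C[C@H:9]1[CH2:7][C@@H:4]2[CH:10]=[CH:11][C@H:6]1[CH:8]=[CH:3]2>>CC(C)C[CH:9]=[CH2:7].[cH:4]1[cH:10][cH:11][cH:6][cH:8][cH:3]1`, an isobutyl group and one hydrogen sit on C9, a carbon of the saturated two-carbon bridge of the reactant, and the other carbon of that bridge, C7, is an unsubstituted methylene. As drawn, from left to right, this step is a retro-Diels-Alder loss of an alkene from a bicyclooctadiene to an arene. The reactant is a bicyclic hydrocarbon in which three two-carbon bridges join the bridgehead carbons C4 and C6, each of which bears one hydrogen. C7 and C9 make up the saturated bridge, with C7 bonded to C4 and C9 bonded to C6, while C10 and C11 make up one alkene bridge and C3 and C8 the other. Two bonds break, C4-C7 and C6-C9, and the saturated bridge leaves as an alkene. C9-C7 rises to a double bond, with the isobutyl group and one hydrogen on C9 and two hydrogens on C7. The six carbons left behind make up a new benzene ring, each bearing one hydrogen: C4-C10, C4-C3, C11-C6 and C6-C8 gain double-bond character, and C10-C11 and C8-C3, drawn double in the reactant, become bonds of that ring. Counted from the reactant at its lowest located minimum: electronic energies, gas phase, geometries from B3LYP-D3(BJ)/def2-SVP throughout. The barrier of this step: 28.3 kcal/mol at B3LYP-D3(BJ)/def2-SVP; 25.9 kcal/mol at B3LYP-D3(BJ)/def2-TZVP; the move, -2.4 kcal/mol. For that change the class's median is -2.5 kcal/mol over 124 steps computed alike; eight of ten lie between -2.8 kcal/mol and -2.2 kcal/mol; this step lies inside that span. The barrier at B3LYP-D3(BJ)/def2-TZVP of a next step computed alike is estimated by its barrier at B3LYP-D3(BJ)/def2-SVP with the class's median added, give or take 0.3 kcal/mol: of the steps counted, eight of ten or more bear that out. On this step itself the barrier at B3LYP-D3(BJ)/def2-SVP lies 2.4 kcal/mol from the one at B3LYP-D3(BJ)/def2-TZVP; the median added brings it to 25.8 kcal/mol, 0.1 kcal/mol away: within the allowance. This step belongs to the 124 steps counted. With the geometries unchanged, a better level, ωB97M-V/def2-TZVP, gives this step a barrier of 35.2 kcal/mol.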